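Faced with `c1ccc2c(n(c(C(=O)O)[c:7]2[CH:2]N2CCN(c3ccccn3)CC2)Cc2ccccc2)c1.[CH:8](C(=O)OC)=[CH2:4]>>c1cccc(Cn2c(C(=O)O)[c:7](c3ccccc32)[C@@H:2](N2CCN(c3ncccc3)CC2)[CH2:4][CH:8]C(=O)OC)c1`, the forecaster reasoned that the radical centre at C2 should be strongly stabilised. The drawing shows an attack of a carbon radical on an alkene bearing an acceptor group. The forecaster thought the lone pair of the piperazine nitrogen would donate into that centre, and it expected delocalisation into the indole ring through C7 as well. The forecaster inferred a nucleophilic radical well matched in polarity to the methyl acrylate, and it expected charge transfer toward the ester to lower the barrier. The same stabilisation should be lost on addition, which would reduce the driving force. The forecaster pictured C2 as a secondary centre flanked by the piperazine ring and the indole ring. The acid and the benzyl group should lie nearby as well. That centre should pyramidalise and partly lose conjugation with the indole as the new bond forms. The two partners should be held together by dispersion, and part of that attraction should be lost at the saddle point. The forecaster concluded that stabilisation and hindrance together should raise the barrier above that of a simple alpha-amino radical. The forecaster expected a fairly early transition state for an exothermic addition, and it reasoned that the stabilised radical should shift it slightly later than for reactive alkyl radicals. The forecaster judged the forming C2-C4 bond from that balance.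

Energies and structures stem from OrbMol v2, which is a neural network potential. Values are gas-phase electronic energy, counted from the two partners' complex. The climb to the transition state comes out as a barrier of 13.2 kcal/mol. The blind guess of 11.0 kcal/mol for the barrier came out 2.2 kcal/mol too low. For the step as a whole the calculation arrives at a reaction energy of -6.9 kcal/mol, between the two end minima. The geometry comes next. The alkene carbons of the methyl acrylate show C4-C8 of length 1.32 Å at the reactant end, C4-C8 measuring 1.38 Å at the saddle point and C4-C8 measuring 1.48 Å in the path's last minimum. The ring carbon C7 and its neighbour C2 show C7-C2 at 1.39 Å at the reactant end, C7-C2 measuring 1.45 Å in the transition structure and C7-C2 measuring 1.50 Å in the path's last minimum. The new bond forms between C2 and C4. The calculated structures give C2-C4 measuring 1.55 Å in the path's last minimum and C2-C4 measuring 2.08 Å in the transition structure. The guess of 2.28 Å for C2-C4 lay 0.20 Å too long. The start is one located arrangement of the partners, in one conformer, which need not be the lowest. The potential approximates ωB97M-V/def2-TZVPD.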